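Which bonds have to be made and broken in `C=C/C=C/[c:6]1o[cH:1][cH:4][cH:9]1.C1COC([CH:2]=[O:3])O1>>C=C/C=C/[C@:6]12O[C@H:1]([CH:4]=[CH:9]1)[C@@H:2](C1OCCO1)[O:3]2`? Two bonds have to be made. C1-C2 forms between the ring carbon that carries a hydrogen next to the ring oxygen and the aldehyde carbon. C6-O3 forms between the ring carbon that carries the dienyl chain and the aldehyde oxygen. Nothing has to break outright, but the drawn bonds around them have to change as well. C2-O3 drops to a single bond, C1-C4 drops to a single bond, C9-C6 drops to a single bond, and C4-C9 rises to a double bond. As drawn, from left to right, this step is a hetero-Diels-Alder reaction of a diene with a heterodienophile.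

Where do the structures behind any energy come from? The saddle point and the minima on both sides were optimised at B3LYP-D3(BJ)/def2-SVP, and every other level here is a single point on those geometries. At the saddle point the reacting atoms form a ring of six atoms, and the transition state is exo. Two questions stay open. How high is the barrier, and how far does that number differ from level to level?

Every number needs its terms stated: unless something else is named, an energy here is an electronic energy at B3LYP-D3(BJ)/def2-SVP in the gas phase and a barrier is counted from the separated molecules. The geometry's own level gives a barrier of 19.6 kcal/mol at B3LYP-D3(BJ)/def2-SVP in the gas phase, in electronic energy, above the separated molecules. The first single point yields a barrier of 18.2 kcal/mol at B3LYP-D3(BJ)/6-31G(d)//B3LYP-D3(BJ)/def2-SVP in the gas phase, in electronic energy, above the separated molecules. Next comes a barrier of 19.1 kcal/mol at M06-2X/6-31G(d)//B3LYP-D3(BJ)/def2-SVP in the gas phase, in electronic energy, above the separated molecules. The last single point yields a barrier of 18.4 kcal/mol at PBE0-D3(BJ)/def2-TZVP//B3LYP-D3(BJ)/def2-SVP in the gas phase, in electronic energy, above the separated molecules.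

A sceptic also asks what the product costs or returns, level by level. The geometry's own level gives a 7.9 kcal/mol reaction energy at B3LYP-D3(BJ)/def2-SVP in the gas phase, in electronic energy, between the separate, relaxed molecules of the two sides. The first single point yields a 6.4 kcal/mol reaction energy at B3LYP-D3(BJ)/6-31G(d)//B3LYP-D3(BJ)/def2-SVP in the gas phase, in electronic energy, between the separate, relaxed molecules of the two sides. Next comes a -0.8 kcal/mol reaction energy at M06-2X/6-31G(d)//B3LYP-D3(BJ)/def2-SVP in the gas phase, in electronic energy, between the separate, relaxed molecules of the two sides. The last single point yields a 3.2 kcal/mol reaction energy at PBE0-D3(BJ)/def2-TZVP//B3LYP-D3(BJ)/def2-SVP in the gas phase, in electronic energy, between the separate, relaxed molecules of the two sides.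

Each barrier still has to be held against the one at the geometry's own level. How large is each shift, and in which direction? In electronic energy in the gas phase, the change from B3LYP-D3(BJ)/def2-SVP to B3LYP-D3(BJ)/6-31G(d)//B3LYP-D3(BJ)/def2-SVP lowers the barrier, counted from the separated molecules, by 1.4 kcal/mol. The second single point needs the same check. In electronic energy in the gas phase, the change from B3LYP-D3(BJ)/def2-SVP to M06-2X/6-31G(d)//B3LYP-D3(BJ)/def2-SVP moves the barrier, counted from the separated molecules, by 0.5 kcal/mol: the two values count as about the same. One comparison remains. In electronic energy in the gas phase, the change from B3LYP-D3(BJ)/def2-SVP to PBE0-D3(BJ)/def2-TZVP//B3LYP-D3(BJ)/def2-SVP lowers the barrier, counted from the separated molecules, by 1.2 kcal/mol.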